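What sits on the atoms that react? The reaction as drawn is `C1CC1[N+:4](=[CH2:8])[O-:7].CN(C)[C:6]#[C:3]C>>CN(C)[C:6]1=[C:3](C)[O:7][N:4](C2CC2)[CH2:8]1`. N4 bears a cyclopropyl group, the methylene end C8 and the oxygen O7, with a formal positive charge on N4 and a negative one on O7. In the other partner C6 carries a dimethylamino group and C3 a methyl group, and a triple bond joins the two. What has to change? Two bonds form, C8-C6 and O7-C3. C8-N4 drops to a single bond and C6-C3 drops to a double bond. The product carries a five-membered ring of O7, N4, C8, C6 and C3.

As drawn, from left to right, this step is a 1,3-dipolar cycloaddition of a nitrone to an alkyne.

What can be asked of the structures alone? The forecaster reasoned that the dimethylamino group on C6 would push electron density onto C3. It reasoned that O7 would be the nucleophilic end of the three-atom unit and C8 the electrophilic end. The forecaster concluded that matched charges would join C8 to C3 and O7 to C6, the reverse of the drawn path. The forecaster expected that mismatch to raise the barrier. It judged both partners reactive enough to hold the barrier down. The forecaster assumed that the cyclopropyl and methyl groups would add mild resistance. The forecaster reasoned that two new single bonds gained for a pi bond of the triple bond and the weak pi system at N4 would make the step strongly exothermic.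

Before any number can mean anything, its terms must be fixed: unless something else is named, an energy here is an electronic energy at ωB97M-V/def2-TZVP on geometries from B3LYP-D3(BJ)/def2-SVP in the gas phase and a barrier is counted from the complex of the two partners. How high is the climb? The calculation gives a 21.6 kcal/mol barrier at ωB97M-V/def2-TZVP//B3LYP-D3(BJ)/def2-SVP in the gas phase, in electronic energy, above the complex of the two partners. The blind forecast of 14.0 kcal/mol for the barrier in electronic energy above the complex of the two partners at ωB97M-V/def2-TZVP//B3LYP-D3(BJ)/def2-SVP in the gas phase came out 7.6 kcal/mol too low.

Does that figure depend on the method chosen? Level after level on the same structures (the saddle point and the minima on both sides, from B3LYP-D3(BJ)/def2-SVP), the barrier in electronic energy above the complex of the two partners in the gas phase reads 18.8 kcal/mol at B3LYP-D3(BJ)/def2-SVP, 21.0 kcal/mol at B3LYP-D3(BJ)/def2-TZVP, 22.5 kcal/mol at M06-2X/6-311+G(d,p), 21.5 kcal/mol at ωB97X-D/def2-SVP and 21.6 kcal/mol at ωB97M-V/def2-TZVP. Each comparison needs a fixed reference, and the geometry's own level provides it. From B3LYP-D3(BJ)/def2-SVP to B3LYP-D3(BJ)/def2-TZVP//B3LYP-D3(BJ)/def2-SVP the barrier, counted from the complex of the two partners, rises by 2.2 kcal/mol; both barriers are in electronic energy in the gas phase. On the same footing, from B3LYP-D3(BJ)/def2-SVP to M06-2X/6-311+G(d,p)//B3LYP-D3(BJ)/def2-SVP the barrier, counted from the complex of the two partners, rises by 3.7 kcal/mol; both barriers are in electronic energy in the gas phase. And once again, from B3LYP-D3(BJ)/def2-SVP to ωB97X-D/def2-SVP//B3LYP-D3(BJ)/def2-SVP the barrier, counted from the complex of the two partners, rises by 2.7 kcal/mol; both barriers are in electronic energy in the gas phase.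

What happens once a continuum surrounds the molecules? In the calculation, going from the gas phase to a conductor-like polarizable continuum model of acetonitrile at B3LYP-D3(BJ)/def2-SVP, in electronic energy, raises the barrier, counted from the complex of the two partners, by 1.6 kcal/mol. With a second model of that solvent, going from the gas phase to the SMD (solvation model based on density) continuum model of acetonitrile at B3LYP-D3(BJ)/def2-SVP, in electronic energy, raises the barrier, counted from the complex of the two partners, by 1.3 kcal/mol. For the other solvent, going from the gas phase to a conductor-like polarizable continuum model of toluene at B3LYP-D3(BJ)/def2-SVP, in electronic energy, moves the barrier, counted from the complex of the two partners, by 0.8 kcal/mol: the two values count as about the same. Its second model completes the set: going from the gas phase to the SMD (solvation model based on density) continuum model of toluene at B3LYP-D3(BJ)/def2-SVP, in electronic energy, moves the barrier, counted from the complex of the two partners, by 0.9 kcal/mol: the two values count as about the same.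

Where does the step lead? The step has a -41.3 kcal/mol reaction energy at ωB97M-V/def2-TZVP//B3LYP-D3(BJ)/def2-SVP in the gas phase, in electronic energy, between the minima at the two ends of the path. The blind forecast of -46.0 kcal/mol for the reaction energy in electronic energy between the minima at the two ends of the path at ωB97M-V/def2-TZVP//B3LYP-D3(BJ)/def2-SVP in the gas phase came out 4.7 kcal/mol too low. The same step has a -37.5 kcal/mol reaction energy at B3LYP-D3(BJ)/def2-SVP in the gas phase, in electronic energy, between the minima at the two ends of the path.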